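In `Br[C:4]#[N+:2][O-:7]` the carbon C4 bears a bromine atom and is joined to N2, which carries the formal positive charge; the oxygen O7 on N2 carries the formal negative charge. In `CO[C:1]1=[CH:3]CCCC1` the double bond C1-C3 lies inside a six-membered ring, C1 bears a methoxy group, and C3 bears one hydrogen. The product `CO[C@:1]12CCCC[C@H:3]1[O:7][N:2]=[C:4]2Br` contains two new bonds: C4-C1 forms and O7-C3 forms. C4-N2 drops to a double bond and C1-C3 drops to a single bond. The reacting atoms form a ring of five atoms at the transition state. In the product C1 is bonded to the methoxy oxygen, to two ring carbons and to C4.

From the structures alone, the forecaster reasoned that the methoxy group would push electron density toward C3. The carbon end of the dipole was expected to be the natural receiver of that density. The forecaster judged the pairing of C4 with C1 to be the electronically less helpful one, and it thought that the fully substituted C1 would be harder to approach. The forecaster argued that the methoxy group could stabilise positive charge growing at C1, and it reasoned that the bromine would keep the empty orbital of the dipole low. For the reaction energy, the forecaster reasoned that two pi bonds would be traded for two sigma bonds, so a large release of energy was expected. The forecaster thought that the fused bicyclic product would be comfortable.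

A convention comes in ahead of the energies: barriers are counted from the separated molecules; unless something else is named they are given in electronic energy, in the gas phase, at ωB97M-V/def2-TZVP//B3LYP-D3(BJ)/def2-SVP. For the saddle point the calculation gives a barrier of 16.4 kcal/mol in electronic energy above the separated molecules at ωB97M-V/def2-TZVP//B3LYP-D3(BJ)/def2-SVP in the gas phase. On the height of the climb, the blind forecast of 13.0 kcal/mol for the barrier in electronic energy above the separated molecules at ωB97M-V/def2-TZVP//B3LYP-D3(BJ)/def2-SVP in the gas phase lies 3.4 kcal/mol under the calculated value. Across the whole step the computed result is a -54.3 kcal/mol reaction energy in electronic energy between the separate, relaxed molecules of the two sides at ωB97M-V/def2-TZVP//B3LYP-D3(BJ)/def2-SVP in the gas phase. The blind forecast of -43.0 kcal/mol for the reaction energy in electronic energy between the separate, relaxed molecules of the two sides at ωB97M-V/def2-TZVP//B3LYP-D3(BJ)/def2-SVP in the gas phase lies 11.3 kcal/mol over the calculated value.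

The same saddle point carries other numbers when the method is changed: with the saddle point and the minima on both sides kept as optimised at B3LYP-D3(BJ)/def2-SVP, the barrier in electronic energy above the separated molecules in the gas phase comes to 10.6 kcal/mol at B3LYP-D3(BJ)/def2-SVP, 18.0 kcal/mol at B3LYP/6-31G(d), 7.7 kcal/mol at B3LYP-D3(BJ)/6-31G(d), 18.9 kcal/mol at ωB97X-D/def2-TZVP and 16.4 kcal/mol at ωB97M-V/def2-TZVP. Each can be set against the level of the geometry. In electronic energy in the gas phase, the change from B3LYP-D3(BJ)/def2-SVP to B3LYP/6-31G(d)//B3LYP-D3(BJ)/def2-SVP raises the barrier, counted from the separated molecules, by 7.4 kcal/mol. In electronic energy in the gas phase, the change from B3LYP-D3(BJ)/def2-SVP to B3LYP-D3(BJ)/6-31G(d)//B3LYP-D3(BJ)/def2-SVP lowers the barrier, counted from the separated molecules, by 2.9 kcal/mol. In electronic energy in the gas phase, the change from B3LYP-D3(BJ)/def2-SVP to ωB97X-D/def2-TZVP//B3LYP-D3(BJ)/def2-SVP raises the barrier, counted from the separated molecules, by 8.3 kcal/mol.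

The medium is the remaining variable. For acetonitrile, going from the gas phase to a conductor-like polarizable continuum model of acetonitrile at B3LYP-D3(BJ)/def2-SVP, in electronic energy, raises the barrier, counted from the separated molecules, by 1.5 kcal/mol. With the other treatment of that solvent, going from the gas phase to the SMD (solvation model based on density) continuum model of acetonitrile at B3LYP-D3(BJ)/def2-SVP, in electronic energy, moves the barrier, counted from the separated molecules, by 0.7 kcal/mol, which counts as about the same. For toluene, going from the gas phase to a conductor-like polarizable continuum model of toluene at B3LYP-D3(BJ)/def2-SVP, in electronic energy, moves the barrier, counted from the separated molecules, by 0.8 kcal/mol, which counts as about the same. Going from the gas phase to the SMD (solvation model based on density) continuum model of toluene at B3LYP-D3(BJ)/def2-SVP, in electronic energy, raises the barrier, counted from the separated molecules, by 1.1 kcal/mol.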